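`C[C:7](=O)[O:6]/[C:5](C)=[CH:1]\[C:9](c1ccoc1)=[O:4]>>C[C:7](=O)[O:4]/[C:9](c1ccoc1)=[CH:1]\[C:5](C)=[O:6]`

`COC[C:9](=[O:4])/[CH:1]=[C:5](/C)[O:6][C:7](C)=O>>COC/[C:9]([O:4][C:7](C)=O)=[CH:1]/[C:5](C)=[O:6]`

The pair shown is made of two reactions of a single class: from left to right as drawn, a 1,5-shift of an acyl group between the two oxygens of an enol ester of a 1,3-dicarbonyl compound each time.

The 3-furyl member and the methoxymethyl member share one labelled chain of five atoms, O6, C5, C1, C9 and O4, with a methyl group on C5 and an acetyl group whose carbonyl carbon is C7. The left-hand side of each reaction is an enol ester: C7 is bonded to O6, O6 stands on C5, and O4 is the ketone oxygen on C9. The right-hand side is the isomeric enol ester: C7 is bonded to O4, O4 stands on C9, and O6 is the ketone oxygen on C5. The right-hand side has the new bond O4-C7, and O6-C7 is lost. C9-C1 and C5-O6 rise to double bonds, while O4-C9 and C1-C5 drop to single bonds. The one group that is changed stands on C9: a furan ring joined through a ring carbon in the 3-furyl member, and a methoxymethyl group joined through its methylene carbon in the methoxymethyl member. On each side that group stands directly on C9, the atom that holds O4-C9 and C9-C1.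

One definition serves both members: right-hand side less left-hand side, taken between the reactant and the product, each at its lowest located minimum; neither the level nor the medium changes: each number is a reaction energy at B3LYP-D3(BJ)/def2-SVP in the gas phase; a difference of 1.0 kcal/mol or less is too close to call; above that, the lower reaction energy is the more negative or less positive one; neither kind of energy has structures of its own: structures and harmonic frequencies are those of B3LYP-D3(BJ)/def2-SVP; the conditions behind a free energy are an ideal gas at 1 atm for each molecule, and 298.15 K.

Taken in electronic energy, the reaction energy is 0.0 kcal/mol in the 3-furyl member's case and 1.1 kcal/mol in the methoxymethyl member's; the difference comes to 1.1 kcal/mol, and the lower value belongs to the 3-furyl member.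

In free energy the reaction energy of the 3-furyl member is -0.3 kcal/mol and that of the methoxymethyl member 0.4 kcal/mol; with a difference of 0.7 kcal/mol no lower member is named.

Subtracting the 3-furyl member's reaction energy from the methoxymethyl member's gives the energy of a formal exchange: the methoxymethyl member's reaction forwards, the 3-furyl member's backwards.

The shifts from electronic energy to free energy are -0.3 kcal/mol (the 3-furyl member) and -0.7 kcal/mol (the methoxymethyl member); with its sign, the difference is +1.1 kcal/mol before and +0.7 kcal/mol after the change, 0.4 kcal/mol apart.

For 294 pairs from 224 reactions of the class, this change of the kind of energy shifts a reaction energy by 0.4 kcal/mol and the difference within a pair by 0.4 kcal/mol, median sizes; in eight pairs out of ten the difference changes by at most 0.8 kcal/mol; ranking is possible in electronic energy for 76 pairs: in free energy the ranking comes out the same in 54, opposite in none, too close to call in 22; this pair is part of that count.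

In the case of one more pair from this class, take the difference as it stands in electronic energy and use that value in free energy: eight pairs out of ten stay within 0.8 kcal/mol; the ranking is kept in 54 of 76 ranked pairs; for a single reaction energy the median shift, 0.4 kcal/mol, is not above the 0.4 kcal/mol by which a difference changes; the counts compare one setting with the other and give no verdict on the harmonic treatment.

For this pair the rule is off by 0.4 kcal/mol, a miss within the 0.8 kcal/mol that covers eight pairs in ten; the 3-furyl member lies lower in electronic energy, while in free energy no lower member can be named.

How often such an estimate holds was counted on some computed cases of the class; for further cases it may hold less often.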